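The question is how high the barrier of the step `C[B:2](C)[C@@H:5]1[CH:8]=[CH:6][C:4](C)=[CH:1]1>>C[B:2](C)[C@H:8]1[CH:5]=[CH:1][C:4](C)=[CH:6]1` stands, and how far that number differs from one level of theory to another.

Start with the structures. On the left, boron B2 carries two methyl groups and is bonded to C5, a ring carbon that also holds a hydrogen. The ring has five carbons, in the order C5, C8, C6, C4 and C1, and C1 closes back onto C5. C8 is thus a ring neighbour of C5, and it carries a hydrogen. The remaining methyl group stands on C4, which lies in the ring between C1 and C6. On the right, B2 is bonded to C8, and C5 carries its hydrogen and no boron. So B2-C8 forms and B2-C5 breaks. In the same step, C5-C1 rises to a double bond and C6-C4 rises to a double bond, while C8-C6 drops to a single bond and C4-C1 drops to a single bond. The step drawn here, read from left to right, is a [1,5]-sigmatropic shift of a boryl group around a cyclopentadiene ring. The two sides of this step are mirror images of one molecule, which a drawing without stereo marks does not show: the step is degenerate.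

The saddle point and the minima on both sides were optimised at B3LYP-D3(BJ)/def2-SVP in the gas phase. Every other level named below is a single point on those geometries. What does the change from the geometry's own level to each of the others do to the barrier? How high does the barrier then stand at each level? And what energy lies between the two sides? Energies are given in electronic energy at B3LYP-D3(BJ)/def2-SVP in the gas phase, unless something else is named, and a barrier is counted from the reactant at its lowest located minimum.

Take the shifts in turn. To begin with, in electronic energy in the gas phase, the change from B3LYP-D3(BJ)/def2-SVP to B3LYP/6-31G(d)//B3LYP-D3(BJ)/def2-SVP moves the barrier, counted from the reactant at its lowest located minimum, by 0.4 kcal/mol, which counts as about the same. Next, in electronic energy in the gas phase, the change from B3LYP-D3(BJ)/def2-SVP to PBE0-D3(BJ)/def2-TZVP//B3LYP-D3(BJ)/def2-SVP lowers the barrier, counted from the reactant at its lowest located minimum, by 1.9 kcal/mol. Then, in electronic energy in the gas phase, the change from B3LYP-D3(BJ)/def2-SVP to ωB97X-D/6-311+G(d,p)//B3LYP-D3(BJ)/def2-SVP moves the barrier, counted from the reactant at its lowest located minimum, by 0.4 kcal/mol, which counts as about the same. The last shift is this: in electronic energy in the gas phase, the change from B3LYP-D3(BJ)/def2-SVP to ωB97X-D/def2-TZVP//B3LYP-D3(BJ)/def2-SVP moves the barrier, counted from the reactant at its lowest located minimum, by 0.2 kcal/mol, which counts as about the same.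

Now the barriers themselves, in the same sequence. The boryl step starts from a barrier of 5.0 kcal/mol in electronic energy above the reactant at its lowest located minimum at B3LYP-D3(BJ)/def2-SVP in the gas phase. The single points then give a barrier of 5.4 kcal/mol in electronic energy above the reactant at its lowest located minimum at B3LYP/6-31G(d)//B3LYP-D3(BJ)/def2-SVP in the gas phase. After that comes a barrier of 3.1 kcal/mol in electronic energy above the reactant at its lowest located minimum at PBE0-D3(BJ)/def2-TZVP//B3LYP-D3(BJ)/def2-SVP in the gas phase. The next entry is a barrier of 5.4 kcal/mol in electronic energy above the reactant at its lowest located minimum at ωB97X-D/6-311+G(d,p)//B3LYP-D3(BJ)/def2-SVP in the gas phase. The sequence closes with a barrier of 5.2 kcal/mol in electronic energy above the reactant at its lowest located minimum at ωB97X-D/def2-TZVP//B3LYP-D3(BJ)/def2-SVP in the gas phase.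

That leaves the two sides of the step. The calculation gives a reaction energy in electronic energy between the separate, relaxed molecules of the two sides at B3LYP-D3(BJ)/def2-SVP in the gas phase that comes to 0.0 kcal/mol. The single points add a reaction energy in electronic energy between the separate, relaxed molecules of the two sides at B3LYP/6-31G(d)//B3LYP-D3(BJ)/def2-SVP in the gas phase that comes to 0.0 kcal/mol. Next stands a reaction energy in electronic energy between the separate, relaxed molecules of the two sides at PBE0-D3(BJ)/def2-TZVP//B3LYP-D3(BJ)/def2-SVP in the gas phase that comes to 0.0 kcal/mol. Then comes a reaction energy in electronic energy between the separate, relaxed molecules of the two sides at ωB97X-D/6-311+G(d,p)//B3LYP-D3(BJ)/def2-SVP in the gas phase that comes to 0.0 kcal/mol. The final entry is a reaction energy in electronic energy between the separate, relaxed molecules of the two sides at ωB97X-D/def2-TZVP//B3LYP-D3(BJ)/def2-SVP in the gas phase that comes to 0.0 kcal/mol.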